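Question: what does this step do to the oxirane ring, and how high is its barrier?

As drawn in `C[C@H]1N[C@H]1[C@@H:8]1[O:4][CH2:9]1>>C[C@H]1N[C@H]1[C-:8]=[O+:4][CH3:9]`, C8 carries H8, O4, C9 and a carbon of the aziridine ring, while C9 is a methylene end bonded to O4 and C8. What is called its class here: steps of two public data sets, computed anew, whose bonds form, break and change in order between the same elements and in the same pattern as this one's.

The reactant is one molecule built of two three-membered rings, an oxirane and an aziridine, joined by one carbon-carbon bond. The oxirane ring consists of two carbons and one oxygen, and its one substituent is the aziridine ring. The aziridine ring consists of a nitrogen that bears a hydrogen, a carbon that bears the methyl group, and the carbon that bears the oxirane ring. Three stereocentres are drawn in the reactant: the two aziridine carbons and C8. H8 is the one hydrogen on C8, and C9 holds two hydrogens.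

The step takes this one molecule to one product of the same atoms. Two bonds break: C8-H8 and C8-C9. One bond forms: C9-H8, so H8 passes from C8 to C9. C8-O4 rises to a double bond. The aziridine ring and the methyl group take no part in these changes, and the second carbon-oxygen bond of the oxirane ring stays in place.

In the product the oxirane ring is gone. C9 is now a methyl group on O4, O4 bears a formal positive charge, and C8 bears a formal negative charge, with O4 and the aziridine carbon as its two neighbours.

Counted from the minimum at the reactant end of the path: electronic energies, gas phase, geometries from B3LYP-D3(BJ)/def2-SVP throughout. From M06-2X/def2-TZVP to ωB97M-V/def2-TZVP this step's barrier goes from 76.2 kcal/mol to 75.0 kcal/mol: by -1.2 kcal/mol. Its class, 223 steps computed alike, has a median of -0.8 kcal/mol for that change, with eight of ten from -2.2 kcal/mol to -0.2 kcal/mol: this step lies inside that span. What to allow for on a next step of this class computed alike: 1.4 kcal/mol around the barrier at M06-2X/def2-TZVP with the class's median added, as in eight of ten or more of these steps. This step's own sum, 75.4 kcal/mol, misses its barrier at ωB97M-V/def2-TZVP by 0.4 kcal/mol: within the allowance; with nothing added the two barriers lie 1.2 kcal/mol apart; this step is itself among the 223 steps counted.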